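`[CoH:4]<-1(<-[CH:6](=[CH2:2]1)[C@](C)(O)C/C=C/C(C)(O)C)(<-[P:3](c1ccccc1)(c1ccccc1)c1ccccc1)(<-[C-:5]#[O+])<-[C-]#[O+]`

The organic partner is a diol carrying a terminal alkene, and that alkene, C6-C2, sits side-on on Co4, the cobalt centre that also holds the hydride H4. The carbon next to C6 bears a methyl group, a hydroxyl group and a chain that ends in a further alkene and a dimethyl carbinol group. The step, from this hydride complex to its alkyl product, is drawn here: `[CoH:4]<-1(<-[CH:6](=[CH2:2]1)[C@](C)(O)C/C=C/C(C)(O)C)(<-[P:3](c1ccccc1)(c1ccccc1)c1ccccc1)(<-[C-:5]#[O+])<-[C-]#[O+]>>[Co:4](<-[C-]#[O+])([C@@H:6]([C@@](C/C=C/C(O)(C)C)(O)C)[CH3:2])(<-[C-:5]#[O+])<-[P:3](c1ccccc1)(c1ccccc1)c1ccccc1`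

What happens here is a hydride shift from cobalt to the end carbon of a bound alkene. The ligands on Co4 at the start include triphenylphosphine and two carbon monoxide ligands. Both geometries and energies were produced by a neural network potential, OrbMol v2; OrbMol v2 aims to copy ωB97M-V/def2-TZVPD, and a small network taught at this level on similar steps corrected geometries and energies alike. In the end structure of the drawing, Co4 carries C6 as an alkyl carbon, and C2 has become a methyl group bearing the former H4. The moving atom is H4, while C6 stays on the metal throughout. The further alkene and the hydroxyl groups stay as they are in the drawing. C2-H4 forms, and Co4-H4 and Co4-C2 pass into an agostic contact.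

The drawing leaves several matters open. What spin does the complex carry? The complex was taken as a singlet throughout. How does the alkene lie against the Co4-H4 bond? At the start the alkene lies across the line from Co4 to H4, and at the transition state it is still partly turned. Where does the phosphine stand relative to the hydride? At the start P3 stands beside H4 on Co4, and at the end it still stands beside H4. What becomes of the link between Co4 and the new methyl group? At the end H4 and C2 are held by Co4 in an agostic contact, which the drawing omits. Were other arrangements around the cobalt tried, and other sites on the diol? Forms with the ligands rearranged were not computed; no other reactive group of the molecule was tried.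

The lengths at the three points tell the shape, beginning with the bond that forms. C2-H4 moves from 1.65 Å at the saddle point to 1.17 Å in the second minimum. Co4-H4 is 1.47 Å in the first minimum, 1.49 Å at the saddle and 1.73 Å in the second minimum. Co4-C2 measures 2.10 Å at the saddle point, against 2.08 Å in the first minimum and 2.19 Å in the second minimum. Within the organic fragment, C6-C2 is 1.39 Å in the first minimum, 1.41 Å at the transition state and 1.50 Å in the second minimum. Co4-C6 passes from 2.06 Å at the saddle to 1.96 Å in the second minimum. Atom P3 is the phosphorus of the phosphine, and atom C5 is the carbon of a carbonyl ligand. In the first minimum Co4-P3 is 2.18 Å, at the saddle point 2.22 Å, in the second minimum 2.24 Å. Co4-C5 moves from 1.80 Å through 1.76 Å at the saddle point to 1.73 Å.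

The energies come last. Values are gas-phase electronic energy, counted from the starting minimum. The path crosses a saddle point 7.7 kcal/mol above the start. One initial conformer underlies the barrier. The end lies 2.6 kcal/mol below the start, which leaves an activation barrier of 10.3 kcal/mol for the way back. The electronic energies hold no zero-point energy, and a hydrogen moves in this step. The drawing fixed which carbon ends on cobalt, and the calculation did not choose it.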